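`N#Cc1ccc([C@@:6]23[CH:5]=[CH:2][C@@H:10]([CH:9]=[CH:1]2)[CH2:7][CH2:3]3)cc1>>N#Cc1ccc(-[c:6]2[cH:5][cH:2][cH:10][cH:9][cH:1]2)cc1.[CH2:7]=[CH2:3]`

`c1coc([C@@:6]23[CH:5]=[CH:2][C@@H:10]([CH:9]=[CH:1]2)[CH2:7][CH2:3]3)c1>>c1coc(-[c:6]2[cH:5][cH:2][cH:10][cH:9][cH:1]2)c1.[CH2:7]=[CH2:3]`

The two reactions shown share their class: either one, taken from left to right as drawn, is a retro-Diels-Alder loss of an alkene from a bicyclooctadiene to an arene.

In the 4-cyanophenyl member and the 2-furyl member alike, the left-hand side is a single bicyclooctadiene whose bridgeheads, C6 and C10, are joined by three two-carbon bridges: C3 and C7 form a saturated bridge, while C5 and C2 and also C1 and C9 each form a bridge drawn with a double bond. The right-hand side of each reaction holds two separate molecules: ethene, made of C7 and C3, and a substituted benzene whose six-membered ring consists of C6, C5, C2, C10, C9 and C1. Two bonds break, C6-C3 and C10-C7, and these tie the saturated bridge to the bridgeheads. C7-C3 rises to a double bond. C6-C5, C6-C1, C2-C10 and C10-C9, single on the left-hand side, gain double-bond character as bonds of the new ring. C5-C2 and C9-C1, double on the left-hand side, become bonds of that ring. The one group that is changed stands directly on C6, an atom whose bonds change, on both sides: at the bridgehead on the left-hand side and on a carbon of the new ring on the right-hand side. In the 4-cyanophenyl member it is a benzene ring with a cyano group opposite the point of attachment. In the 2-furyl member it is a furan ring, bound through the ring carbon next to its oxygen.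

Reactants and products keep their gas-phase structures, and the solvent model is applied to these in a single-point calculation; both reaction energies are defined alike: the difference between the separate, relaxed molecules of the two sides, with the left-hand side subtracted; what is compared throughout is the electronic reaction energy at B3LYP-D3(BJ)/def2-SVP; lower means further towards the negative; at 1.0 kcal/mol or less apart, two reaction energies are too close to call.

The 4-cyanophenyl member has a reaction energy of -7.1 kcal/mol in the gas phase, the 2-furyl member one of -8.6 kcal/mol: the 2-furyl member is lower in reaction energy by 1.5 kcal/mol.

In a conductor-like polarizable continuum model of acetonitrile the reaction energy of the 4-cyanophenyl member is -8.5 kcal/mol and that of the 2-furyl member -9.9 kcal/mol; the 2-furyl member's reaction energy is the lower of the two, by 1.4 kcal/mol.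

The 2-furyl member's reaction energy less the 4-cyanophenyl member's equals the energy of an exchange on paper, in which the 2-furyl member's reaction runs forwards and the 4-cyanophenyl member's backwards.

The step from the gas phase to the conductor-like model of acetonitrile changes the reaction energy of the 4-cyanophenyl member by -1.4 kcal/mol and that of the 2-furyl member by -1.3 kcal/mol; with its sign, the difference is -1.5 kcal/mol before and -1.4 kcal/mol after the change, 0.1 kcal/mol apart.

The count for this class covers 62 pairs built from 62 reactions: the median shift of a reaction energy is 1.3 kcal/mol in size, the median change of a difference 0.2 kcal/mol; eight in ten differences change by 0.5 kcal/mol or less; a lower member is named in the gas phase in 26 pairs; in the conductor-like model of acetonitrile that member stays lower in 22, gives way in none, and the call is too close in 4; that count includes this pair.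

For a pair of the class that was not counted, the difference in the conductor-like model of acetonitrile can be put equal to the one in the gas phase, a rule that is off by 0.5 kcal/mol or less eight times out of ten; of the 26 ranked pairs the ranking survives in 22; single reaction energies are shifted at least twice as much, 1.3 kcal/mol against 0.2 kcal/mol in the median; whether the continuum model is right in itself, these counts do not say.

This pair's own difference changes by 0.1 kcal/mol between the two settings, within the rule's 0.5 kcal/mol; in the gas phase as in the conductor-like model of acetonitrile, the lower reaction energy belongs to the 2-furyl member.

How often such an estimate holds was counted on some computed cases of the class; for further cases it may hold less often.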